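`[CH:7]#[N+:8][NH-:3].C[Si](C)(C)CC[C:5]#[CH:9]`

When these two molecules close a ring, which carbon of the alkyne ends up bonded to which end of the other molecule, and what does the calculation say about the two ways?

Start with the ring of atoms in which the bonds change. It has five members: C7, N8 and N3 from `[CH:7]#[N+:8][NH-:3]`, and C5 and C9 from `C[Si](C)(C)CC[C:5]#[CH:9]`. In the three-atom molecule, C7 carries one hydrogen and a triple bond to N8, N8 bears the formal positive charge, and N3 carries one hydrogen and the formal negative charge. In the alkyne, C5 and C9 are joined by a triple bond. C9 carries a hydrogen, and C5 carries a two-carbon chain ending in a silicon atom with three methyl groups. The open ends of the three-atom unit are C7 and N3, and the alkyne offers C5 and C9. Two ends can meet two ends in two ways, and that is the fork.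

One way runs `[CH:7]#[N+:8][NH-:3].C[Si](C)(C)CC[C:5]#[CH:9]>>C[Si](C)(C)CC[c:5]1[cH:7][n:8][nH:3][cH:9]1`. Here C7-C5 forms and N3-C9 forms. The carbon with the chain is joined to the carbon C7, and this is the substituted carbon at carbon path. The other way runs `[CH:7]#[N+:8][NH-:3].C[Si](C)(C)CC[C:5]#[CH:9]>>C[Si](C)(C)CC[c:5]1[nH:3][n:8][cH:7][cH:9]1`. Here C7-C9 forms and N3-C5 forms. The carbon with the chain is joined to the nitrogen N3, and this is the substituted carbon at nitrogen path. The products, `C[Si](C)(C)CCc1cn[nH]c1` and `C[Si](C)(C)CCc1ccn[nH]1`, share a five-membered ring with two neighbouring nitrogens and differ in the ring position of the chain.

Three things are open. How high is each barrier from the shared starting point? Does one path stand clear of the other? And how do the new bonds and the charges compare at each transition state?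

A word on the energies: energies are given in electronic energy at ωB97M-V/def2-TZVP//B3LYP-D3(BJ)/def2-SVP in the gas phase and a barrier is counted from the separated molecules, unless something else is named. Both paths start from the same two separated molecules. For the heights, the barrier in electronic energy above the separated molecules at ωB97M-V/def2-TZVP//B3LYP-D3(BJ)/def2-SVP in the gas phase on the substituted carbon at carbon path, 9.3 kcal/mol, and that on the substituted carbon at nitrogen path, 9.5 kcal/mol, are about the same. Written as a gap, the barrier in electronic energy above the separated molecules at ωB97M-V/def2-TZVP//B3LYP-D3(BJ)/def2-SVP in the gas phase of the substituted carbon at nitrogen path and that of the substituted carbon at carbon path lie 0.2 kcal/mol apart, which counts as about the same. The substituted carbon at carbon path and the substituted carbon at nitrogen path lie too close to name a winner.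

Now the transition states themselves. A word on the terms: bond orders are Wiberg bond orders in the IAO basis and charges are IAO charges, at B3LYP-D3(BJ)/def2-SVP. Where on the way to the products do these structures lie? The transition state is early in both paths. The two paths are about the same in the mean share of their change in bond order that the two forming bonds have made and the charge on C7, all at the transition state.

Now to what differs. How evenly do the two new bonds grow on each path? The synchronicity at the transition state of the substituted carbon at carbon path, 0.95, is larger than that at the transition state of the substituted carbon at nitrogen path, 0.85. And on the path that joins C7 to C5, which of the two new bonds has come further? At the transition state of the substituted carbon at carbon path, C7-C5 and N3-C9 are about equally far along.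

Then the charges. N3 bears the formal negative charge in the drawing, and it takes a new bond to C9 on one path and to C5 on the other. The charge on N3 at the transition state of the substituted carbon at carbon path, -0.35 e, is more positive than that at the transition state of the substituted carbon at nitrogen path, -0.38 e. What of the two alkyne carbons? The optimised structure of the substituted carbon at carbon path has a charge of -0.05 e on C5 at the transition state of the substituted carbon at carbon path and a charge of -0.23 e on C9. The substituted carbon at nitrogen path has a charge of 0.00 e on C5 at the transition state of the substituted carbon at nitrogen path and a charge of -0.26 e on C9.

Beyond the transition states lie the two products. What energy separates each from its starting molecules? The reaction energy in electronic energy between the separate, relaxed molecules of the two sides at ωB97M-V/def2-TZVP//B3LYP-D3(BJ)/def2-SVP in the gas phase on the substituted carbon at nitrogen path, -112.5 kcal/mol, is lower than that on the substituted carbon at carbon path, -110.2 kcal/mol.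

Last, the barriers once more: the barrier in electronic energy above the separated molecules at B3LYP-D3(BJ)/def2-SVP in the gas phase on the substituted carbon at carbon path, 5.9 kcal/mol, and that on the substituted carbon at nitrogen path, 6.5 kcal/mol, are about the same.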